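`[CH2:9]=[NH+:4][CH2-:5].C[C:2](C)=[CH:7]C(F)F`

How far along its path does the saddle point of this step lie, and where does that place the step among others of its class?

The ring of atoms in which the bonds change holds five atoms at the saddle point, C9, N4, C5, C7 and C2, and it arises in the reaction `[CH2:9]=[NH+:4][CH2-:5].C[C:2](C)=[CH:7]C(F)F>>C[C:2]1(C)[CH2:9][NH:4][CH2:5][C@@H:7]1C(F)F`. The step drawn here, read from left to right, is a 1,3-dipolar cycloaddition of an azomethine ylide to an alkene.

The ylide `[CH2:9]=[NH+:4][CH2-:5]` is a chain of three heavy atoms, C9, N4 and C5. C9 is a methylene end, joined to N4 by a double bond. N4 carries the formal positive charge and one hydrogen. C5 is the other methylene end, joined to N4 by a single bond, and it carries the formal negative charge. Each end has two hydrogens and bears no substituent.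

The alkene `C[C:2](C)=[CH:7]C(F)F` has its double bond between C2 and C7. C2 bears two methyl groups and no hydrogen. C7 bears one hydrogen and a difluoromethyl group, whose carbon holds two fluorine atoms and is joined directly to C7. This difluoromethyl group is the reference group for the shape of the saddle point, and that shape is exo.

Two bonds form. C9-C2 forms between the methylene end on the double-bond side of N4 and the alkene carbon with the two methyl groups. C5-C7 forms between the methylene end with the negative charge and the alkene carbon with the difluoromethyl group. C9-N4 drops to a single bond, and C2-C7 drops to a single bond. No bond breaks as drawn.

The product `C[C:2]1(C)[CH2:9][NH:4][CH2:5][C@@H:7]1C(F)F` is a saturated ring of five atoms with one nitrogen in it, and it has no formal charges. N4 stands in this ring between the methylene groups C9 and C5 and keeps its hydrogen. C2 stands next to C9 and still bears its two methyl groups. C7 stands next to C5 and C2, still bears its hydrogen and its difluoromethyl group, and is drawn as a stereocentre.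

A bond's progress is the share made of its change in Wiberg bond order from end to end of the path; the energies, electronic, in the gas phase, at B3LYP-D3(BJ)/def2-SVP, count from the complex of the two partners. The step has a barrier of 4.7 kcal/mol and a reaction energy of -58.9 kcal/mol. The saddle point has C9-C2 at 2.50 Å (bond order 0.22) and C5-C7 at 2.56 Å (bond order 0.20). At the saddle point the two forming bonds have come 21% of their way on the mean; its class, 263 steps computed alike, has a median of 26%, with eight of ten from 20% to 30%: this step lies at the lower edge of that span, within a point of its end. Of these steps the half with a reaction energy of -43.1 kcal/mol or under has its saddle points at a median of 26%, the other half at 26%: within a point of each other: in this class the two halves do not part; this step is of the more downhill half. Beside two other classes computed alike, from the most downhill on, each with its median reaction energy and the median of how far the bonds have come at its saddle points: this step's own class, 263 steps: -43.1 kcal/mol, 26%; 37 steps of the kind a [2+2] cycloaddition of two ketenes to a cyclobutane-1,3-dione: -27.5 kcal/mol, 39%; 51 steps of the kind a ring opening of an aziridine to an azomethine ylide: -1.2 kcal/mol, 58%. Within 6 points of the median of this step's class: there lie eight of ten or more of its steps, and so much a next step of the class has to allow for. This step's reaction energy is better taken from ωB97M-V/def2-TZVP, which on the same geometries gives -67.6 kcal/mol. At ωB97M-V/def2-TZVP the median reaction energy for this step's class would be about -52 kcal/mol in place of -43.1 kcal/mol. At ωB97M-V/def2-TZVP the median reaction energy for the ring opening of an aziridine to an azomethine ylide would be about +7 kcal/mol in place of -1.2 kcal/mol, so over half of the steps counted for it are uphill, not downhill.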